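Student: How high is the barrier for `C[CH:1](C)[C:5](=[O:2])[C:9](N)(O)[OH:7]>>N[C:9](O)=[O:7].C[C:1](C)=[CH:5][OH:2]`, and what does the saddle point look like?

Tutor: Let us begin with what a forecaster thought who had seen only the structures. The forecaster pictured a fragmentation in which the reactant would give up carbamic acid while two hydrogens change places. The forecaster reasoned that handing H7 from one oxygen to the other should be easy. It therefore expected that transfer to be largely done at the top, with O7-H7 stretched beyond a normal bond to hydrogen. The forecaster argued that the amino and hydroxyl groups on C9 should stabilise the emerging carbonyl group, and that C9 would therefore be a good leaving fragment. On that reasoning C9-C5 was expected to be substantially broken at the top. The forecaster thought that C5 would then carry the character of a hydroxycarbene, and that the shift of H1 between neighbouring carbons should be costly. From both thoughts it expected a high barrier. The forecaster judged that a strongly elongated carbon-carbon bond and a mostly transferred hydrogen should make the transition state late.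

Before any number, read the drawn structures yourself. In the reactant `C[CH:1](C)[C:5](=[O:2])[C:9](N)(O)[OH:7]`, C5 is the carbonyl carbon. It is bonded to O2, to C1 and to C9. C1 carries two methyl groups and H1. C9 carries an amino group and two hydroxyl groups, one of which is O7 with H7. On the product side stand `N[C:9](O)=[O:7]` and `C[C:1](C)=[CH:5][OH:2]`. Comparing the two sides, C9-C5 breaks, O7-H7 breaks and C1-H1 breaks. In exchange O2-H7 forms and C5-H1 forms. In the drawings C9-O7 rises to a double bond, C1-C5 rises to a double bond, and C5-O2 drops to a single bond.

The saddle point and the energies are the RGD1 data set's: electronic energies at B3LYP-D3/TZVP in the gas phase, each side as the set optimised it, each molecule on its own. The set assigned the saddle point to this reaction with a trained classifier and reports no path followed from it at a DFT level. Bond orders (Wiberg, IAO basis) and IAO charges are ours, at B3LYP-D3(BJ)/def2-SVP on the set's geometries.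

Take the hydrogen between the two oxygens as the opening question. The optimised saddle point has O7-H7 measuring 1.01 Å at the transition state, and the forecast of 1.50 Å for O7-H7 is 0.49 Å longer than the calculated value. Its partner contact appears as O2-H7 measuring 1.65 Å. In terms of shares, O7-H7 stands at 12% of its change in bond order, and O2-H7 stands at 13% of its change in bond order.

Next comes the carbon-carbon bond to the leaving fragment. The geometry shows C9-C5 measuring 1.65 Å. The forecast of 2.20 Å for C9-C5 is 0.55 Å longer than the calculated value. Its bond order tells how much of it remains: C9-C5 stands at 13% of its change in bond order.

Now the other hydrogen, H1. The saddle point has C1-H1 measuring 1.92 Å and C5-H1 measuring 1.14 Å. Counted as shares, C1-H1 stands at 85% of its change in bond order, and C5-H1 stands at 80% of its change in bond order. Set against the fragmentation, at the transition state, C9-C5 is less advanced than C1-H1, and at the transition state, O7-H7 is less advanced than C5-H1.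

The bonds that only change their order can be read at the same picture. There the calculation finds a bond order of 1.04 for C9-O7 at the transition state, a bond order of 1.08 for C1-C5 and a bond order of 1.23 for C5-O2.

With all five forming and breaking bonds in view, the several forming and breaking bonds have made 41% of their change in bond order on average. On the look of the transition state as a whole, the blind forecast that the transition state would be late does not hold: the saddle point is central.

The energies remain. Between the two sides the data set has a 6.9 kcal/mol reaction energy. For the way back there is a 53.3 kcal/mol reverse barrier above the separate products. Your question about the forward climb is answered by a 60.2 kcal/mol barrier above the reactant, and the blind forecast of 70.0 kcal/mol for the barrier lies 9.8 kcal/mol over the calculated value.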